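On seeing the structures, the forecaster thought of a ring contraction that should be costly. The drawn reaction is `C[C:5]1(C)O[CH:6]=[CH:1][C:2]1=O>>C[C:5]1(C)O[C@@H:6]1[CH:1]=[C:2]=O`. In the reactant `C[C:5]1(C)O[CH:6]=[CH:1][C:2]1=O`, C5 carries two methyl groups and the ring oxygen, and it belongs to a five-membered ring that also holds C2, C1 and C6. In the product `C[C:5]1(C)O[C@@H:6]1[CH:1]=[C:2]=O`, C5, C6 and the oxygen make up a three-membered ring, and C1 and C2 hang from C6 as a ketene unit. Between the two pictures C5-C6 forms and C5-C2 breaks. The four reacting atoms C5, C2, C1 and C6 form a ring of four at the saddle point.

The forecaster reasoned that the reactant would profit from conjugation of the ring oxygen with the enone unit in a comfortable five-membered ring. It reasoned that the product would give this up for a three-membered ring and a ketene, and that the step should therefore run strongly uphill. The forecaster concluded that the transition state should be late. The forecaster argued that the methyl groups and the ring oxygen could support partial positive character at the quaternary carbon as its old bond loosened, and that this should keep the barrier from being higher still. The forecaster held that the breaking bond would have to be almost gone for the small ring to close. The old bond was expected to be strongly stretched, and the new bond was expected to be still somewhat beyond a normal single bond.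

Geometry comes before energy. At the saddle point the calculation gives lengths of 1.90 Å for C5-C6 and 2.25 Å for C5-C2 at the transition state. For the electronic side of that picture, by bond order is meant the Wiberg bond order in the IAO basis, by charge the IAO charge, at B3LYP-D3(BJ)/def2-SVP on the data set's geometries. The calculation gives a C5-C6 bond order of 0.48 at the transition state and a C5-C2 bond order of 0.25. On how far each has come: C5-C6 has made 51% of its change in bond order, and C5-C2 has made 73% of its change in bond order. The two bonds of the ketene arm show a C2-C1 bond order of 1.51 and a C6-C1 bond order of 1.19. On the matter of positive character, the calculation assigns a charge of 0.14 e on C5 and a charge of 0.39 e on C2.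

Now the energies: what follows is electronic energy at B3LYP-D3/TZVP in the gas phase wherever nothing else is named, with each barrier counted from the reactant as the data set optimised it on its own. The energies are the RGD1 data set's own, at B3LYP-D3/TZVP; the set assigned the saddle point to this reaction with a trained classifier and reports no path followed from it at a DFT level; bond orders and charges are ours, at B3LYP-D3(BJ)/def2-SVP on the data set's geometries. For the forward step the calculation gives a barrier of 84.9 kcal/mol in electronic energy at B3LYP-D3/TZVP in the gas phase (above the reactant as the data set optimised it on its own). The balance between the two sides is a reaction energy of 34.5 kcal/mol in electronic energy at B3LYP-D3/TZVP in the gas phase (between the molecules of the two sides, each as the data set optimised it on its own). For the back reaction the calculation gives a reverse barrier of 50.5 kcal/mol in electronic energy at B3LYP-D3/TZVP in the gas phase (above the product as the data set optimised it on its own).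

The verdicts can be taken item by item. On the forming bond: the blind forecast of 1.95 Å for C5-C6 at the transition state came out 0.05 Å too long, which counts as a hit. On the breaking bond: the forecast of 2.25 Å for C5-C2 came out exactly right, which counts as a hit. On the position of the saddle point: the blind forecast that the transition state would be late holds: the saddle point is late. On the height: the blind forecast of 46.0 kcal/mol for the barrier in electronic energy at B3LYP-D3/TZVP in the gas phase (above the reactant as the data set optimised it on its own) came out 38.9 kcal/mol too low.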